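`C=C/[CH:2]=[CH:7]\[CH:4]=[CH:1]/[CH2:6]C(F)(F)F>>C=C[CH2:2]/[CH:7]=[CH:4]\[CH:1]=[CH:6]\C(F)(F)F`

`C=C/[CH:2]=[CH:7]\[CH:4]=[CH:1]/[CH2:6]c1ccc(F)cc1>>C=C[CH2:2]/[CH:7]=[CH:4]\[CH:1]=[CH:6]\c1ccc(F)cc1`

The two reactions drawn here belong to one class: read from left to right, each is a [1,5]-sigmatropic hydrogen shift.

The single change between the two structures is the group on C6: a trifluoromethyl group in the trifluoromethyl member, a 4-fluorophenyl group in the 4-fluorophenyl member. Each reactant is an open-chain triene. A vinyl group stands on C2, the double bonds C7-C2 and C1-C4 continue the conjugated chain, and C6 is a saturated carbon that carries H6, a second hydrogen and the varied group. In both members, H6-C2 forms and H6-C6 breaks. C6-C1 rises to a double bond, and C4-C7 rises to a double bond. C1-C4 drops to a single bond, and C7-C2 drops to a single bond. The five carbons C6, C1, C4, C7 and C2 span the shift. The varied group stands directly on C6, an atom that loses a bond to hydrogen, and the vinyl group stands on C2, the atom that gains one. Each product has a saturated C2 that carries H6, a second hydrogen and the vinyl group. Beyond C2 lies a conjugated diene, with double bonds at C4-C7 and C6-C1, and the varied group stands on its end carbon, C6.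

The two barriers have the same kind of zero: the reactant at its lowest located minimum; the level B3LYP-D3(BJ)/def2-SVP and the gas phase apply to every barrier here; two barriers that lie 1.0 kcal/mol or less apart count as too close to call; one set of geometries, from B3LYP-D3(BJ)/def2-SVP, serves both kinds of energy, and the harmonic frequencies come from there too; the free energies are for 298.15 K, each molecule taken as an ideal gas at 1 atm.

In electronic energy the calculation gives 40.3 kcal/mol for the trifluoromethyl member and 35.9 kcal/mol for the 4-fluorophenyl member, a gap of 4.4 kcal/mol with the 4-fluorophenyl member as the lower.

In free energy, the trifluoromethyl member has a barrier of 38.2 kcal/mol and the 4-fluorophenyl member one of 34.6 kcal/mol; the 4-fluorophenyl member's is the lower by 3.6 kcal/mol.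

With the change of the kind of energy the trifluoromethyl member's barrier moves by -2.1 kcal/mol and the 4-fluorophenyl member's by -1.3 kcal/mol: the gap (the 4-fluorophenyl member's barrier less the trifluoromethyl member's) goes from -4.4 kcal/mol to -3.6 kcal/mol and so moves by 0.8 kcal/mol.

Taking the counted pairs of the class together, 146 pairs of 105 reactions, a gap moves by 0.3 kcal/mol in the median where a barrier moves by 1.7 kcal/mol (sizes alone), and by 0.8 kcal/mol or less in eight pairs of ten; the order that is called in electronic energy, in 58 pairs, stands in free energy in 53, is turned round in none and is too close to call in 5; this pair is among those counted.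

If a further pair of this class is in question, carry the gap over from electronic energy to free energy unchanged and allow 0.8 kcal/mol, which covers eight cases of ten; a single barrier is another matter: its median move, 1.7 kcal/mol, is at least twice the gap's, 0.3 kcal/mol; what is counted is what the change of the kind of energy does to a pair's gap, not the error of the harmonic treatment.

For this pair the gap's move is 0.8 kcal/mol: within the 0.8 kcal/mol that covers eight cases of ten; the pair's order holds: the 4-fluorophenyl member has the lower barrier in electronic energy and in free energy.

How often such an estimate holds was counted on some computed cases of the class; for further cases it may hold less often.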